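`c1cc([C:2]([O:3][CH2:5][CH:9]=[CH2:8])=[S:1])ccn1`

S1-C8 has to form and O3-C5 has to break in the reaction `c1cc([C:2]([O:3][CH2:5][CH:9]=[CH2:8])=[S:1])ccn1>>c1cc([C:2](=[O:3])[S:1][CH2:8][CH:9]=[CH2:5])ccn1`. The step drawn here, read from left to right, is a concerted [3,3] rearrangement of an O-allylic thiono compound to the S-allylic thiolo compound.

What does the reactant `[CH2:8]=[CH:9][CH2:5][O:3][C:2](=[S:1])c1ccncc1` carry at its reacting atoms? C2 holds S1 by a double bond and O3 by a single bond, and its third bond runs to the ring carbon para to the nitrogen of a pyridine ring. O3 bears an allyl group: C5 is the methylene joined to O3, C9 carries one hydrogen, and C8 is the terminal methylene, double-bonded to C9.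

What ring do the reacting atoms make? At the saddle point S1, C2, O3, C5, C9 and C8 form a ring of six atoms, in a chair.

What is new in the product `[CH2:5]=[CH:9][CH2:8][S:1][C:2](=[O:3])c1ccncc1`? C2-O3 rises to a double bond, giving a carbonyl group at C2, and S1-C2 drops to a single bond. S1 now bears the allyl group through C8. C5-C9 rises to a double bond, C9-C8 drops to a single bond, and C5 is the terminal methylene.

Gas phase, electronic energies, barriers from the reactant at its lowest located minimum; the geometries come from B3LYP-D3(BJ)/def2-SVP. +4.2 kcal/mol: by so much this step's barrier moves from B3LYP-D3(BJ)/def2-SVP, 28.0 kcal/mol, to ωB97M-V/def2-TZVP, 32.2 kcal/mol. In its class, 201 steps computed alike, the same change comes to +5.1 kcal/mol in the median and to between +4.1 kcal/mol and +5.8 kcal/mol in eight of ten: this step lies inside that span. The barrier at ωB97M-V/def2-TZVP of a next step computed alike is estimated by its barrier at B3LYP-D3(BJ)/def2-SVP with the class's median added, give or take 1.0 kcal/mol: of the steps counted, eight of ten or more bear that out. Left as it stands, this step's 28.0 kcal/mol at B3LYP-D3(BJ)/def2-SVP lies 4.2 kcal/mol from its barrier at ωB97M-V/def2-TZVP; with the median added the sum reads 33.1 kcal/mol and misses by 0.9 kcal/mol: within the allowance. This step is itself among the 201 steps counted.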